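A: Take this step: `[C@H]1([N:4](CCC[CH2:8][Br:2])Cc2ccccc2)[C@H]2CCC[C@@H]1C[C@@H](Nc1c(C(N)=O)ccc(-n3c4CC(C)(CC(c4c(C)n3)=O)C)c1)C2>>c12c(CC(C)(C)CC2=O)n(nc1C)-c1cc(N[C@H]2C[C@H]3[C@H]([N+:4]4(Cc5ccccc5)[CH2:8]CCC4)[C@H](CCC3)C2)c(C(N)=O)cc1.[Br-:2]`. At sight of it the forecaster thought of charge. It reasoned that a neutral reactant must give a cation and a bromide anion in the gas phase, and that this costs energy.

B: What is the step, as drawn?

A: The step is a ring closure in which an amine drives out bromide from its own chain. N4-C8 forms and C8-Br2 breaks. The product holds a five-membered ring around a positively charged nitrogen, and bromide stands apart as the anion.

B: Where would that charge cost leave the transition state?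

A: The forecaster judged that it should be late. The stretched carbon-bromine bond would carry ionic character before the new bond could compensate.

B: What should ease the step?

A: The forecaster reasoned that the tether would hold the nitrogen lone pair near the backside of C8. It argued that a five-membered closure is favourable and that a bent attack would be tolerated. It thought bromide a good leaving group and the amine fairly electron rich.

B: And against that?

A: The benzyl group and the secondary cage carbon on N4 should cost something as that nitrogen becomes four-coordinate.

B: What did it commit to?

A: The forecaster concluded that these effects should come down to one figure for the barrier. It expected the carbon-bromine bond to be stretched well beyond its normal length. It reasoned that N4-C8 should be fairly advanced in a late transition state.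

B: So to the calculation.

A: Structures and energies were produced by OrbMol v2 (a neural network potential). Barriers start from the starting minimum, in gas-phase electronic energy.

B: How high is the climb?

A: The calculation gives a barrier of 23.9 kcal/mol. The blind forecast of 23.0 kcal/mol for the barrier was 0.9 kcal/mol too low. The path started from a single initial conformer.

B: And the product against the reactant?

A: This step has a reaction energy that comes to -0.6 kcal/mol from one end of the path to the other, where the products lie together as an ion pair.

B: On to the saddle point. What of the bond to nitrogen?

A: The computed structure has N4-C8 at 2.12 Å in the transition structure. The guess of 2.05 Å for N4-C8 ended up 0.07 Å too short. The product has N4-C8 at 1.53 Å at the path's end.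

B: How should the bonding at the saddle point be read?

A: The Wiberg bond orders were computed with GFN2-xTB. The new bond shows a bond order of 0.30 for N4-C8 in the transition state.

B: And the bond to bromine?

A: It shows a bond order of 0.57 for C8-Br2. The reactant has C8-Br2 measuring 1.96 Å at the start of the path, and the saddle point has a C8-Br2 separation of 2.46 Å at the saddle point. The guess of 2.60 Å for C8-Br2 turned out 0.14 Å too long. By both the bond orders and the lengths, the transition state comes earlier than the forecaster expected. The potential approximates ωB97M-V in def2-TZVPD.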